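`C[N:9]1[C:3](=[O:4])[C:8](=O)[C:7](Oc2ccccc2)=[C:6]1C(F)(F)F`

Start with what sits on the ring as drawn: a methyl group on N9, a trifluoromethyl group on C6 and a phenoxy group on C7, in `C[N:9]1[C:3](=[O:4])[C:8](=O)[C:7](Oc2ccccc2)=[C:6]1C(F)(F)F>>C/[N:9]=[C:6](\C(F)(F)F)[C:7](Oc1ccccc1)=[C:8]=O.[C-:3]#[O+:4]`.

The step drawn here, read from left to right, is a loss of carbon monoxide from a pyrrole-2,3-dione to an imidoylketene.

The reactant `C[N:9]1[C:3](=[O:4])[C:8](=O)[C:7](Oc2ccccc2)=[C:6]1C(F)(F)F` holds a five-membered ring of N9, C3, C8, C7 and C6. N9 is bonded to C3, to C6 and to its methyl group. C3 carries O4 as a carbonyl oxygen and has no other substituent: its three neighbours are N9, C8 and O4. C8, the next ring atom, carries a carbonyl oxygen of its own, and the two carbonyl carbons are directly bonded to each other. C7 and C6 share the one carbon-carbon double bond of the ring.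

Two bonds break, N9-C3 and C3-C8, and both of them belong to C3. That carbon and O4 part from the rest of the molecule as `[C-:3]#[O+:4]`, where C3-O4 rises to a triple bond, drawn with a formal negative charge on C3 and a formal positive charge on O4. In the remaining atoms, N9-C6 rises to a double bond, C8-C7 rises to a double bond, and C7-C6 drops to a single bond.

The five-membered ring is open in `C/[N:9]=[C:6](/[C:7](=[C:8]=O)Oc1ccccc1)C(F)(F)F`. What is new there is a carbon-nitrogen double bond, with N9 bearing the methyl group and C6 the trifluoromethyl group, and a ketene unit, with C8 doubly bonded to both C7 and its oxygen, and C7 bearing the phenoxy group.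

Counted from the reactant at its lowest located minimum; in this class one molecule passes through the saddle point; all at B3LYP-D3(BJ)/def2-SVP in the gas phase, the geometries and harmonic frequencies too.

Zero-point energy is what a molecule's vibrations keep at absolute zero; a barrier takes in its change from starting point to saddle point.

The barrier goes from 50.0 kcal/mol in electronic energy to 46.5 kcal/mol with zero-point energy: by -3.5 kcal/mol.

In the 176 reactions counted for this class the median correction is -3.5 kcal/mol, four in five from -3.7 kcal/mol to -3.2 kcal/mol.

Among these reactions a correction of -3.5 kcal/mol brought the electronic barrier to the one with zero-point energy, within a margin of 0.3 kcal/mol, in at least four cases in five.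

50.0 kcal/mol less 3.5 kcal/mol leaves 46.5 kcal/mol; computed: 46.5 kcal/mol; the gap, 0.0 kcal/mol, lies inside the margin.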